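`Cl/[CH:2]=[CH:7]/[CH:5]=[CH2:9].CC(=O)[C:1](C)=[CH2:4]`

Two new bonds have to be made: C9-C4 forms and C2-C1 forms. They join the diene `Cl/[CH:2]=[CH:7]/[CH:5]=[CH2:9]` to the alkene `CC(=O)[C:1](C)=[CH2:4]`. In the diene, C2 bears the chlorine and C9 is the unsubstituted methylene end. In the alkene, C1 bears a methyl group and the acetyl group, and C4 is a methylene end. No bond is broken outright. Of the three double bonds as drawn, C9-C5 drops to a single bond, C7-C2 drops to a single bond, and C4-C1 drops to a single bond. Between them, C5-C7 rises to a double bond. The product `CC(=O)[C@@:1]1(C)[C@H:2](Cl)[CH:7]=[CH:5][CH2:9][CH2:4]1` is a six-membered carbon ring in which the chlorine-bearing C2 stands next to the quaternary C1.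

At the saddle point the reacting atoms form a ring of six atoms, the diene is s-cis, and the approach is exo. This saddle point and the minima on both sides of it were optimised at B3LYP-D3(BJ)/def2-SVP in the gas phase. Each further level enters as a single point on those optimised structures.

A barrier is always a barrier at some level. How high is this one at the level of the geometries? What does each of the three other levels do to it, and by how much? For what comes next, energies are given in electronic energy at B3LYP-D3(BJ)/def2-SVP in the gas phase, unless something else is named, and a barrier is counted from the separated molecules.

The shifts come before the barriers themselves, with the levels taken in the alphabetical order of their names. For the saddle point that closes C9-C4 and C2-C1, in electronic energy in the gas phase, the change from B3LYP-D3(BJ)/def2-SVP to M06-2X/def2-TZVP//B3LYP-D3(BJ)/def2-SVP raises the barrier, counted from the separated molecules, by 7.7 kcal/mol. On the same optimised structures, in electronic energy in the gas phase, the change from B3LYP-D3(BJ)/def2-SVP to PBE0-D3(BJ)/def2-TZVP//B3LYP-D3(BJ)/def2-SVP raises the barrier, counted from the separated molecules, by 2.5 kcal/mol. For the third of these levels, in electronic energy in the gas phase, the change from B3LYP-D3(BJ)/def2-SVP to ωB97M-V/def2-TZVP//B3LYP-D3(BJ)/def2-SVP raises the barrier, counted from the separated molecules, by 8.7 kcal/mol.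

Now the barriers, starting with the level of the geometries and then in the same order. The calculation finds a barrier of 8.7 kcal/mol in electronic energy above the separated molecules at B3LYP-D3(BJ)/def2-SVP in the gas phase. The next single point yields a barrier of 16.4 kcal/mol in electronic energy above the separated molecules at M06-2X/def2-TZVP//B3LYP-D3(BJ)/def2-SVP in the gas phase. After it stands a barrier of 11.2 kcal/mol in electronic energy above the separated molecules at PBE0-D3(BJ)/def2-TZVP//B3LYP-D3(BJ)/def2-SVP in the gas phase. The series of barriers closes with a barrier of 17.4 kcal/mol in electronic energy above the separated molecules at ωB97M-V/def2-TZVP//B3LYP-D3(BJ)/def2-SVP in the gas phase.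

What remains is the energy of the ring product against the two separate starting molecules, again level by level. The optimised structures themselves give a -43.7 kcal/mol reaction energy in electronic energy between the separate, relaxed molecules of the two sides at B3LYP-D3(BJ)/def2-SVP in the gas phase. The computed value at the second level is a -42.1 kcal/mol reaction energy in electronic energy between the separate, relaxed molecules of the two sides at M06-2X/def2-TZVP//B3LYP-D3(BJ)/def2-SVP in the gas phase. Then comes a -45.8 kcal/mol reaction energy in electronic energy between the separate, relaxed molecules of the two sides at PBE0-D3(BJ)/def2-TZVP//B3LYP-D3(BJ)/def2-SVP in the gas phase. The fourth entry is a -44.6 kcal/mol reaction energy in electronic energy between the separate, relaxed molecules of the two sides at ωB97M-V/def2-TZVP//B3LYP-D3(BJ)/def2-SVP in the gas phase.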